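Student: What should I look at first in this step?

Tutor: How close do two carbons stand at the transition state of this closure, and how high is the barrier there? Begin with the drawing, `[CH2:4]=[CH:1]COc1[c:5]c(ccc1C(O)=O)-c1cc(sc1Cl)Cl>>c1(c(-c2ccc(C(=O)O)c3[c:5]2[C@@H:1]([CH2:4])CO3)cc(s1)Cl)Cl`

As drawn, the step is a five-membered ring closure by an aryl radical on an allyl group.

Read the reactant atom by atom. C5 is a carbon of the benzene ring, it bears no hydrogen, and it is the radical centre. One neighbour of C5 carries a thiophene ring with two chlorine atoms. The other neighbour carries the oxygen, the oxygen is joined to a methylene group, and that group is joined to C1. C1 is double-bonded to C4, the terminal methylene carbon. The carboxylic acid group stands on the ring carbon beside the oxygen-bearing one.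

Now the bonds. C1-C5 forms, and that closes a ring holding the oxygen and the methylene carbon. C4-C1 drops to a single bond, and C4 is the radical centre in the product. Two questions arise from this drawing. How long is C1-C5 in the transition state? How much has C4-C1 changed there?

In the reactant the double bond shows C4-C1 measuring 1.32 Å at the start of the path. The transition state has C1-C5 measuring 2.33 Å at the saddle point, alongside C4-C1 measuring 1.34 Å in the transition structure. In the product the calculation returns a C1-C5 distance of 1.52 Å at the path's end and C4-C1 measuring 1.49 Å at the end of the path.

How high is the climb to that saddle point, and where does the step finish? For the energies, the scale is gas-phase electronic energy, from the minimum on the reactant side. The origin of both geometries and energies is a neural network potential, OrbMol v2. Closing the ring costs a barrier of 3.2 kcal/mol. The step as a whole carries a reaction energy of -35.1 kcal/mol, between the path's two minima. The path was followed from one initial conformer. The potential imitates ωB97M-V/def2-TZVPD.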